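`COc1cccc([C:2]2=[CH:4][C@@H:9]3O[C@H:5]2[CH:7]=[CH:1]3)c1`

Look first at what hangs on the reacting carbons. C2 carries the aryl ring, with its methoxy group meta to the point of attachment, and its double-bond partner C4 carries only a hydrogen. C5 and C9 are the two bridgehead carbons. Each holds a hydrogen and is tied to the bridging oxygen. C5 is bonded to C7 and C9 to C1, the two ends of the second double bond. Drawn out, the step is `COc1cccc([C:2]2=[CH:4][C@@H:9]3O[C@H:5]2[CH:7]=[CH:1]3)c1>>COc1cccc([C:2]#[CH:4])c1.o1[cH:9][cH:1][cH:7][cH:5]1`. The step drawn here, read from left to right, is a retro-Diels-Alder loss of an alkyne from a 7-oxanorbornadiene to a furan. C9-C4 and C5-C2 break, which leaves the oxygen with C9, C1, C7 and C5 as the furan and makes C2 and C4 the ends of the alkyne.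

The forecaster reasoned that opening the bicyclic cage and gaining the furan would drive the step. It thought that trading two single bonds for one pi bond of the alkyne would be a weak exchange that opposes it. The forecaster judged that conjugation of the aryl group with the new triple bond should lower both the barrier and the product energy. It assumed that the meta methoxy group would do next to nothing electronically. The forecaster expected a barrier like that of other cage fragmentations that set free such a ring. It expected the products to end above the reactant in electronic energy, and it reasoned that entropy would be what favours the two fragments.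

Now for the climb itself: what follows is electronic energy at ωB97M-V/def2-TZVP on geometries from B3LYP-D3(BJ)/def2-SVP in the gas phase wherever nothing else is named, with each barrier counted from the reactant at its lowest located minimum. The calculation gives a 41.9 kcal/mol barrier in electronic energy above the reactant at its lowest located minimum at ωB97M-V/def2-TZVP//B3LYP-D3(BJ)/def2-SVP in the gas phase. On this barrier, the blind forecast of 31.0 kcal/mol for the barrier in electronic energy above the reactant at its lowest located minimum at ωB97M-V/def2-TZVP//B3LYP-D3(BJ)/def2-SVP in the gas phase was 10.9 kcal/mol too low. The count can also start elsewhere, and then the saddle point shows a 41.5 kcal/mol barrier in electronic energy above the minimum at the reactant end of the path at ωB97M-V/def2-TZVP//B3LYP-D3(BJ)/def2-SVP in the gas phase.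

Next come other levels on the same geometries. The barrier in electronic energy above the reactant at its lowest located minimum in the gas phase, always with the saddle point and the minima on both sides as optimised at B3LYP-D3(BJ)/def2-SVP, comes to 35.5 kcal/mol at B3LYP-D3(BJ)/def2-SVP, 36.7 kcal/mol at B3LYP-D3(BJ)/6-31G(d), 33.9 kcal/mol at B3LYP-D3(BJ)/def2-TZVP, 37.9 kcal/mol at M06-2X/def2-TZVP and 41.9 kcal/mol at ωB97M-V/def2-TZVP. Set against the level that made the geometries, going from B3LYP-D3(BJ)/def2-SVP to B3LYP-D3(BJ)/6-31G(d)//B3LYP-D3(BJ)/def2-SVP, in electronic energy in the gas phase, raises the barrier, counted from the reactant at its lowest located minimum, by 1.2 kcal/mol. In the same comparison, going from B3LYP-D3(BJ)/def2-SVP to B3LYP-D3(BJ)/def2-TZVP//B3LYP-D3(BJ)/def2-SVP, in electronic energy in the gas phase, lowers the barrier, counted from the reactant at its lowest located minimum, by 1.6 kcal/mol. Finally, going from B3LYP-D3(BJ)/def2-SVP to M06-2X/def2-TZVP//B3LYP-D3(BJ)/def2-SVP, in electronic energy in the gas phase, raises the barrier, counted from the reactant at its lowest located minimum, by 2.4 kcal/mol.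

That leaves where the step ends up. The path has a reaction energy in electronic energy between the minima at the two ends of the path at ωB97M-V/def2-TZVP//B3LYP-D3(BJ)/def2-SVP in the gas phase that comes to 8.4 kcal/mol. It also shows a reaction energy in electronic energy between the minima at the two ends of the path at B3LYP-D3(BJ)/def2-SVP in the gas phase that comes to 4.9 kcal/mol. The parted fragments show a reaction energy in electronic energy between the separate, relaxed molecules of the two sides at ωB97M-V/def2-TZVP//B3LYP-D3(BJ)/def2-SVP in the gas phase that comes to 14.2 kcal/mol. The blind forecast of 10.0 kcal/mol for the reaction energy in electronic energy between the separate, relaxed molecules of the two sides at ωB97M-V/def2-TZVP//B3LYP-D3(BJ)/def2-SVP in the gas phase was 4.2 kcal/mol too low.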